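`Br/[CH:3]=[CH:4]/[CH:8]=[CH2:9].O=C/[CH:5]=[CH:7]/C(F)(F)F`

Both reactions use the same diene, `[CH2:9]=[CH:8]/[CH:4]=[CH:3]/Br`, with a bromine on its end carbon C3 and a bare methylene end at C9. The dienophile has an aldehyde group on C5, and the group that varies sits on C7: trifluoromethyl in `O=C/[CH:5]=[CH:7]/C(F)(F)F`, chloro in `O=C/[CH:5]=[CH:7]/Cl`. Two new bonds form, C9-C5 and C3-C7. C8-C4 rises to a double bond, while C9-C8, C4-C3 and C5-C7 each drop to a single bond. The changed group stands directly on an atom that gains a bond, and C3-C7 places it next to the carbon carrying the bromine. Both transition states are exo, with the aldehyde carbonyl s-cis to the C5-C7 double bond and the reacting atoms in a ring of six.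

From the structures alone, one would expect both groups to draw electron density out of the double bond and speed the reaction. The forecaster reasoned that chlorine would also push lone-pair density back into the double bond. It reasoned that the trifluoromethyl group would have no such back-donation and should be the stronger acceptor. The forecaster also expected the larger trifluoromethyl group to lie close to the bromine on C3 and to give back part of that advantage. The forecaster concluded that the trifluoromethyl member would have the lower barrier, and it guessed a figure for the gap.

Energies are given in electronic energy at ωB97M-V/def2-TZVP//B3LYP-D3(BJ)/def2-SVP in the gas phase, unless something else is named, and a barrier is counted from the separated molecules. Taking the direction first, the blind forecast that the trifluoromethyl member would have the lower barrier holds: the barrier in electronic energy above the separated molecules at ωB97M-V/def2-TZVP//B3LYP-D3(BJ)/def2-SVP in the gas phase for the chloro member, 18.6 kcal/mol, is higher than that for the trifluoromethyl member, 16.9 kcal/mol. The blind forecast of 1.5 kcal/mol for the gap by which the trifluoromethyl member would lie below the other, both barriers taken in electronic energy above the separated molecules at ωB97M-V/def2-TZVP//B3LYP-D3(BJ)/def2-SVP in the gas phase, came out 0.2 kcal/mol too small, which counts as a hit. In the calculation, the barrier in electronic energy above the separated molecules at ωB97M-V/def2-TZVP//B3LYP-D3(BJ)/def2-SVP in the gas phase of the chloro member lies 1.7 kcal/mol above that of the trifluoromethyl member.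

Now the two transition states. The bond orders are of Wiberg's kind, in the IAO basis and the charges are IAO charges, at B3LYP-D3(BJ)/def2-SVP. The atom to look at first is the one that carries the changed group. The charge on C7 at the transition state of the trifluoromethyl member, -0.16 e, is more negative than that at the transition state of the chloro member, -0.10 e. Turning to the two new bonds and the other reacting carbons, the two members are about the same in the mean share of their change in bond order that the two forming bonds have made, the charge on C9, the charge on C3, the charge on C5 and the synchronicity, all at the transition state. On the position along the path, the transition state is early in both members.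

The step ends at the ring product, and the reaction energy in electronic energy between the separate, relaxed molecules of the two sides at ωB97M-V/def2-TZVP//B3LYP-D3(BJ)/def2-SVP in the gas phase for the trifluoromethyl member, -47.4 kcal/mol, is lower than that for the chloro member, -46.1 kcal/mol. Finally, the barrier in electronic energy above the separated molecules at B3LYP-D3(BJ)/def2-SVP in the gas phase for the chloro member, 11.9 kcal/mol, is higher than that for the trifluoromethyl member, 9.3 kcal/mol.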